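In `C[C:3]1(C)[C:8](=O)[CH:7]=[C:6]1C(F)F>>C[C:3](C)=[C:6](C(F)F)[CH:7]=[C:8]=O` the one bond to be broken is C8-C3. Every other change is a change of bond order between atoms already bonded to each other. The step drawn here, read from left to right, is an electrocyclic ring opening of a cyclobutenone to a vinylketene. The reactant is a four-membered carbocycle whose ring atoms run C3, C8, C7, C6 and back to C3. C3 is the saturated ring carbon: it bears two methyl groups and has no hydrogen, and within the ring it is bonded to C8 and to C6. C8 is the ketone carbon, with its double bond to oxygen outside the ring and single bonds to C3 and C7. C7 carries the one hydrogen on the ring and stands in a double bond to C6. C6 bears a difluoromethyl group and is joined to C3 by a single bond. Each of the four ring bonds is therefore one that changes. The single bond C8-C3 breaks, and the ring is lost. C8-C7 rises to a double bond, C6-C3 rises to a double bond, and C7-C6 drops to a single bond. The carbon-oxygen double bond is drawn on both sides of the reaction. The open-chain product `C[C:3](C)=[C:6]([CH:7]=[C:8]=O)C(F)F` has C8 bearing two double bonds, one to C7 and one to oxygen, while C3, with its two methyl groups, now stands in a double bond to C6, which bears the difluoromethyl group and a single bond to C7. Gas phase, electronic energies, barriers from the reactant at its lowest located minimum; the geometries come from B3LYP-D3(BJ)/def2-SVP. This step's barrier is 30.6 kcal/mol at M06-2X/def2-TZVP and 31.8 kcal/mol at ωB97M-V/def2-TZVP: it moves by +1.2 kcal/mol. Over 578 steps of the class, computed alike, that change has a median of +0.8 kcal/mol; its middle eight tenths run from +0.4 kcal/mol to +1.2 kcal/mol: this step lies at the upper edge of that span. A next step of this class computed alike: its barrier at M06-2X/def2-TZVP plus the class's median, give or take 0.4 kcal/mol, is what to expect at ωB97M-V/def2-TZVP: it held in eight of ten or more of these steps. For this step too the sum came within the allowance: 31.4 kcal/mol, 0.4 kcal/mol from its barrier at ωB97M-V/def2-TZVP.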